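How does `O=[C:3]=[CH:6]Cl.BrC=[C:4]=[O:9]>>O=[C:3]1[C@H:6](Cl)/[C:4](=C/Br)[O:9]1` run, and how high is its barrier?

Two new bonds have to be made: C6-C4 forms, and C3-O9 forms. No bond has to break outright. Two double bonds give way instead: C6-C3 drops to a single bond, and C4-O9 drops to a single bond.

Now look at where these atoms sit. In `O=[C:3]=[CH:6]Cl`, C3 is the central carbon of a pair of cumulated double bonds: it holds a double bond to its oxygen and a double bond to C6, and C6 carries the chlorine and a hydrogen. In `BrC=[C:4]=[O:9]`, C4 is likewise a central carbon, with a double bond to O9 and a double bond to the carbon that carries the bromine and a hydrogen.

Each molecule brings two atoms. The chlorine-bearing molecule reacts through its carbon-carbon double bond, C3 and C6, and the bromine-bearing molecule reacts through its carbon-oxygen double bond, C4 and O9. Joining C6 to C4 and C3 to O9 links these four atoms end to end, so a ring closes, running from C3 through C6, C4 and O9 and back to C3. The product `O=C1O/C(=C\Br)[C@H]1Cl` is a four-membered lactone.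

Follow each atom into that product. C3 holds a double bond to its own oxygen and single bonds to C6 and O9. C4 keeps its double bond to the bromine-bearing carbon, which stands outside the ring, and has single bonds to C6 and O9. O9 is the ring oxygen. C6 carries the chlorine, a hydrogen, C3 and C4, four different groups, which makes it a stereocentre. The carbon-chlorine bond and the carbon-bromine bond appear on both sides of the arrow. No atom on either side is drawn with a formal charge.

What remains is the height of the barrier.

Energies are electronic, at B3LYP-D3(BJ)/def2-SVP; the barrier is counted from the complex of the two partners; each number in a solvent rests on single points at the gas-phase geometries and is set against the gas phase; 0.5 kcal/mol or less counts as about the same.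

The calculation finds for this step a barrier of 16.5 kcal/mol in the gas phase.

With the conductor-like model, acetonitrile lowers the barrier by 5.8 kcal/mol; toluene lowers it by 3.0 kcal/mol.

With SMD, acetonitrile lowers the barrier by 5.9 kcal/mol; toluene lowers it by 2.9 kcal/mol.

Which of the two continuum models is used, the conductor-like one or SMD, moves the barrier by no more than 0.5 kcal/mol for either solvent.

By charge is meant the IAO charge.

The labelled atoms are C3 and C6 of the chlorine-bearing molecule and C4 and O9 of the bromine-bearing one; at them C6-C4 forms, C3-O9 forms, C6-C3 drops to a single bond and C4-O9 drops to a single bond.

The labelled atoms bear about as much charge, whatever its sign, at the transition state as at the reactant end of the path.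

In every 100 steps computed alike whose labelled atoms bear about as much charge, signs aside, at the transition state, acetonitrile in the conductor-like model lowers the barrier in 51, raises it in 16 and leaves it about the same in 33: this step belongs to the 51 with the lower barrier; in SMD acetonitrile lowers this step's barrier.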